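The bonds that have to break in `O=[N+]([O-])[C@H]1[C@H](C(F)(F)F)[C@@H:2]2[C:1](=O)[O:7][C@H:8]1[CH:6]=[CH:3]2>>O=[C:1]=[O:7].O=[N+]([O-])[C@H]1[C@H](C(F)(F)F)[CH:2]=[CH:3][CH:6]=[CH:8]1` are C2-C1 and C8-O7, and no bond forms between atoms that stand apart in the reactant. The reactant is built on a ring of six carbon atoms, with an ester group linking two of them. In that ester group, C1 carries the carbonyl oxygen and O7 is the singly bonded oxygen; C1 is attached to C2, and O7 is attached to C8. Each of C2 and C8 carries one hydrogen. On one side of the carbon ring, C2 is joined to C3, C3 is joined to C6 by a double bond, and C6 is joined to C8. On the other side, C2 and C8 are linked through two neighbouring ring carbons: the one attached to C2 bears a trifluoromethyl group, and the one attached to C8 bears a nitro group. C1 and O7 leave as carbon dioxide, in which O7-C1 rises to a double bond. In the ring, C3-C6 drops to a single bond, C2-C3 rises to a double bond, and C6-C8 rises to a double bond. C2 and C8 now each bear one hydrogen and are doubly bonded carbons.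

Of this reaction's class 34 reactions are computed by us and summarised on a card (the numbers of one class's reactions, counted together); each is, as drawn, a retro-Diels-Alder loss of carbon dioxide from the bicyclic adduct of a 2-pyrone and an alkene; all of them start from the adduct of 2-pyrone and an (E)-1,2-disubstituted alkene. At ωB97M-V/def2-TZVP//B3LYP-D3(BJ)/def2-SVP in the gas phase, all energies are electronic; a barrier counts from the minimum at the reactant end of the path. With 39.5 kcal/mol as their median, eight of ten of the card's barriers fall between 38.1 kcal/mol and 40.4 kcal/mol. As an estimate for a member left out, the median of the others has a mean absolute error of 0.8 kcal/mol; for 94% of the members it lies within two kcal/mol. For this reaction the estimate, the median of the other members, is 39.4 kcal/mol. Computed for this reaction itself, the barrier is 40.2 kcal/mol. That lies inside the span of the card's middle eight tenths. The estimate missed by 0.8 kcal/mol, too low; that is about as large as the card's mean error of 0.8 kcal/mol. At the saddle point, for C2-C1 eight of ten of the card's reactions have 1.77 Å to 1.81 Å, the card estimates 1.78 Å, and the calculation gives 1.80 Å; for C8-O7 eight of ten of the card's reactions have 2.15 Å to 2.21 Å, the card estimates 2.18 Å, and the calculation gives 2.13 Å.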